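`C1CC([NH2+:5][BH3-:6])C1.C/[CH:9]=[N:8]/C`

As drawn, a cyclobutyl group and a boron atom sit on N5, and a methyl group sits on each of C9 and N8: `C1CC([NH2+:5][BH3-:6])C1.C/[CH:9]=[N:8]/C>>C1CC([NH:5][BH2:6])C1.C[CH2:9][NH:8]C`. The step drawn here, read from left to right, is a transfer of two hydrogens from an amine borane to an imine. The amine borane `[BH3-:6][NH2+:5]C1CCC1` has a formal positive charge on N5 and a formal negative charge on B6; N5 bears two hydrogens, H5 among them, and B6 bears three, H6 among them. The imine `C/[CH:9]=[N:8]/C` joins C9 to N8 by a double bond, and C9 bears one hydrogen. On the product side stand two neutral molecules. In the aminoborane `[BH2:6][NH:5]C1CCC1`, N5 bears one hydrogen and B6 bears two, and neither atom carries a formal charge. In ethylmethylamine `C[CH2:9][NH:8]C`, C9 bears two hydrogens, one of them the former H6, and N8 bears the former H5. H6 passes from B6 to C9: B6-H6 is lost and H6-C9 is a new bond. H5 passes from N5 to N8: H5-N5 is lost and H5-N8 is a new bond. C9-N8 drops to a single bond. The two levels differ in how the energy is computed, not in the structures: the geometries are those of B3LYP-D3(BJ)/def2-SVP; all energies are electronic energies in the gas phase; each reaction energy is taken between the separate, relaxed molecules of the two sides. From B3LYP-D3(BJ)/def2-SVP to B3LYP-D3(BJ)/def2-TZVP this step's reaction energy goes from -25.8 kcal/mol to -24.4 kcal/mol, a shift of +1.4 kcal/mol. For this class (127 counted steps), shifts run from +0.5 kcal/mol to +1.8 kcal/mol in eight cases of ten, with a median of +1.1 kcal/mol; among those counted, this step lies inside that span. Given a further step of the class, add 1.1 kcal/mol to the value at B3LYP-D3(BJ)/def2-SVP, and the result estimates that step's reaction energy at B3LYP-D3(BJ)/def2-TZVP, give or take 0.7 kcal/mol (how far that span reaches from its median); the margin tells how well the one level can stand in for the other in this class, not how accurate either is. Applied to this step, the rule turns -25.8 kcal/mol into -24.7 kcal/mol (plus 1.1 kcal/mol); at B3LYP-D3(BJ)/def2-TZVP the calculation gives -24.4 kcal/mol; the difference, 0.3 kcal/mol, is inside the margin.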